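`[Pd+:1]<-1([CH2:4][CH2:6]c2c(O)c(Br)cc(C(=O)c3c4c(cccc4)oc3C)c2)<-[P:3](C)(C)c2c(cccc2)[P:2]1(C)C`

I begin with the organic partner. C4 and C6 form the chain on Pd1, held through C4. C6 carries a phenol ring with bromine beside the hydroxyl, and across the ring from that hydroxyl a ketone leads to a methylbenzofuran. The ketone and the benzofuran stay as drawn, far from Pd1.

`[Pd+:1]<-1([CH2:4][CH2:6]c2c(O)c(Br)cc(C(=O)c3c4c(cccc4)oc3C)c2)<-[P:3](C)(C)c2c(cccc2)[P:2]1(C)C>>[PdH+:1]<-1<-2(<-[CH:6](=[CH2:4]1)c1cc(C(c3c4ccccc4oc3C)=O)cc(c1O)Br)<-[P:2](C)(c1ccccc1[P:3]2(C)C)C`

What happens here is the loss of a beta hydrogen from a cationic palladium alkyl to the metal. I read the metal next. The ligands on Pd1 at the start include bis(dimethylphosphino)benzene. The source of both geometries and energies is OrbMol v2 (a neural network potential). At the start H6 and C6 are held by Pd1 in an agostic contact, which the drawing omits. As drawn, Pd1-H6 forms, and C6-H6 breaks; C6 joins Pd1 as part of the bound alkene. On Pd1, C4 lies opposite P3 at the start and the former H6 opposite P2 at the end; rearranged forms were not computed. The complex is a cation with one charge, treated without a counterion.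

The forecaster judged the outset to be far along the path already. It worked from the kind of step, the drawing and a short note on the start, and had no number to lean on. It reasoned that the cationic metal held H6 so strongly that C6-H6 was stretched and Pd1-H6 short, leaving only the hydrogen transfer to finish, with no site to open and no chain to rotate, and it took the barrier to be small. It thought the compact chelating diphosphine kept the square arrangement throughout, and that a hydride ending opposite P2 paired two strong donors, which made the product slightly uphill, while the alkene forming at C4 and C6 opposite P3 accepted some electron density from the metal. It judged that the aryl group on C6 offset part of that cost, by conjugating with the new double bond and by its withdrawing ketone weakening C6-H6, and it granted the hydroxyl and bromine only bulk. It placed the barrier just above the product, which made the saddle point late, with Pd1-H6 almost a finished hydride bond and C6-H6 well stretched, the hydrogen already mostly on the metal.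

Time to leave the forecast and run the numbers. OrbMol v2 imitates ωB97M-V/def2-TZVPD, and a small network taught at this level on similar steps corrected its electronic energies. The energies come first, then the geometry. Gas-phase electronic energy is meant, measured from the starting minimum. I find a climb of 4.9 kcal/mol to the saddle point. The path started from a single starting conformer. The second minimum sits 1.0 kcal/mol above the first. The electronic energies contain no zero-point energy, and a hydrogen moves in this step. The guess for the barrier, 6.0 kcal/mol, was 1.1 kcal/mol too high. For the end minus the start the guess came to 4.0 kcal/mol, 3.0 kcal/mol too high.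

Now the geometry, atom by atom. At the outset Pd1-C6 is 2.35 Å, at the top 2.27 Å. At the outset Pd1-C4 is 2.04 Å, at the top 2.14 Å, at the finish 2.30 Å. At the outset C4-C6 is 1.50 Å, at the top 1.41 Å, at the finish 1.36 Å. Pd1-P3 runs from 2.34 Å at the outset to 2.28 Å at the top and to 2.22 Å at the finish. Pd1-P2 runs from 2.23 Å through 2.31 Å at the top to 2.34 Å. C6-H6 is 1.17 Å at the outset and 1.68 Å at the top. On C6-H6 at the saddle the forecaster gave 1.60 Å, which is 0.08 Å too short. At the top Pd1-H6 is 1.60 Å, at the finish 1.58 Å. The forecast of 1.60 Å for Pd1-H6 at the saddle point met the computed value.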